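I start with the drawing. In the ketene `CC[CH:3]=[C:2]=O` an ethyl group sits on C3, and C3 is double-bonded to C2. C2 carries the ketene oxygen and no hydrogen. In the aldehyde `CC(C)[CH:5]=[O:6]` an isopropyl group sits on C5, and C5 is double-bonded to O6. C3 and C5 each bear one hydrogen.

Now the product. `CC[C@H:3]1[C:2](=O)[O:6][C@@H:5]1C(C)C` has a four-membered ring. I walk round it: C3 to C2, C2 to O6, O6 to C5, C5 back to C3. Two bonds form: C3-C5 and C2-O6. C3-C2 drops to a single bond. C5-O6 drops to a single bond. The ketene oxygen stays on C2 as a carbonyl oxygen. The ethyl group stays on C3, and the isopropyl group stays on C5.

What would one expect from these structures? The forecaster reasoned that the central carbon C2 would be the strongly electrophilic site. It reasoned that O6 would be the best nucleophilic site on the aldehyde. The lone pair of O6 should add to C2, and C2-O6 should change before C3-C5. Only then would C3 swing in to bond to C5 and close the ring. The forecaster expected the path to run in two stages, the first led by C2-O6 and the second by C3-C5. The forecaster judged that the transition state would be central in overall progress. The forecaster thought that a thermal cycloaddition with no catalyst would need a demanding climb.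

That leaves me four things to check: the height, the place of the transition state, the sequence, the shape of the path. I walk the path from the complex of the partners toward the product.

I fix the terms for the energies. Barriers are counted from the complex of the two partners; unless something else is named they are given in electronic energy, in the gas phase, at B3LYP-D3(BJ)/def2-SVP. I fix the terms for the bonds as well. The charges are IAO charges and the bond orders are of Wiberg's kind, in the IAO basis.

I stop on the climb and look at the two new bonds. At 25% of the stretch of the path in which the bonds change the electronic energy at B3LYP-D3(BJ)/def2-SVP in the gas phase is 21.2 kcal/mol above the complex of the two partners, with C3-C5 at 2.48 Å (bond order 0.15), C2-O6 at 1.90 Å (0.30).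

Where is the top? The transition state lies at 34% of the stretch of the path in which the bonds change.

Next I want its height. The calculation gives a 23.2 kcal/mol barrier in electronic energy above the complex of the two partners at B3LYP-D3(BJ)/def2-SVP in the gas phase. Right beside it stands a 25.8 kcal/mol barrier in electronic energy above the complex of the two partners at ωB97M-V/def2-TZVP//B3LYP-D3(BJ)/def2-SVP in the gas phase. The blind forecast of 30.0 kcal/mol for the barrier in electronic energy above the complex of the two partners at B3LYP-D3(BJ)/def2-SVP in the gas phase lies 6.8 kcal/mol over the calculated value.

I turn to the place of the saddle point. The blind forecast that the transition state would be central does not hold: judged by how far the bond changes have come, the transition state is early.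

How do the two new bonds run along the stretch? C2-O6 reaches half of its change at 36% of the stretch of the path in which the bonds change. C3-C5 reaches half of its change at 45% of that stretch.

Now the sequence. The blind forecast that C2-O6 would change before C3-C5 along the path has the numbers leaning for it: they put C2-O6 ahead, though not by enough on every measure for a firm call.

And the shape of the whole path? The forecast that the path would run in two stages does not hold: the path has a single stage.

Last I go to the product end. I look at the same two bonds once more, in the ring as it closes. At 97% of the stretch of the path in which the bonds change the electronic energy at B3LYP-D3(BJ)/def2-SVP in the gas phase is 11.0 kcal/mol below the complex of the two partners, with C3-C5 at 1.65 Å (bond order 0.93), C2-O6 at 1.38 Å (1.00).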